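Let us start with what is drawn on the board. The reactant is `N#CC[C@H:3]1[CH:1]=[CH:4][CH:5]=[CH:6]C1`, a six-membered carbon ring. C3 is the saturated ring carbon that carries the cyanomethyl side chain and the hydrogen H3. On one side C3 is joined to C1, and from there a diene runs through C4 and C5 to C6. On the other side a ring methylene links C3 back to C6. In the product, `N#CC[C:3]1=[CH:1][CH:4]=[CH:5][CH2:6]C1`, the former H3 sits on C6, and C3 is a double-bond carbon that still carries the side chain.

So the bookkeeping is short. H3-C3 breaks and H3-C6 forms. C3-C1 rises to a double bond, and C1-C4 drops to a single bond. C4-C5 rises to a double bond, and C5-C6 drops to a single bond. The cyano group sits at the end of the side chain, two carbons away from the ring.

What would one say from the drawing alone? The forecaster pictured a hydrogen that bridges the two ends of the diene system in a single cyclic arrangement, so it expected no intermediate and a path in one stage. The forecaster reasoned that the two termini are almost alike, with the side chain on C3 as the only difference between them. In the forecaster's view that difference should not disturb the hydrogen's passage, so the loss of the old bond and the making of the new one were expected to go together. For the same reason the forecaster expected a central transition state. On the height, the forecaster argued that the bridging arrangement should cost energy, and it thought that the ring should ease this by keeping the termini close.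

Now we walk the path itself, and we need our conventions on the board: the level is B3LYP-D3(BJ)/def2-SVP in the gas phase and the energies are given in electronic energy, unless something else is named; a barrier is counted from the minimum at the reactant end of the path. And for the bonding, the charges are IAO charges and the bond orders are of Wiberg's kind, in the IAO basis.

We look at H3 and its two carbon partners near the reactant end: at 7% of the stretch of the path in which the bonds change the electronic energy at B3LYP-D3(BJ)/def2-SVP in the gas phase is 20.0 kcal/mol above the minimum at the reactant end of the path, with H3-C6 at 2.00 Å (bond order 0.05), H3-C3 at 1.13 Å (0.84).

Next we ask where the top of the path sits. The calculation finds that the transition state lies at 50% of the stretch of the path in which the bonds change. For the climb to it we get a 41.8 kcal/mol barrier in electronic energy above the minimum at the reactant end of the path at B3LYP-D3(BJ)/def2-SVP in the gas phase. On the same geometries the second method yields a 43.8 kcal/mol barrier in electronic energy above the minimum at the reactant end of the path at ωB97M-V/def2-TZVP//B3LYP-D3(BJ)/def2-SVP in the gas phase. As to the height, the blind forecast of 34.0 kcal/mol for the barrier in electronic energy above the minimum at the reactant end of the path at B3LYP-D3(BJ)/def2-SVP in the gas phase was 7.8 kcal/mol too low.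

Past the top, we watch the same two contacts of H3 again, now close to the product end: at 92% of the stretch of the path in which the bonds change the electronic energy at B3LYP-D3(BJ)/def2-SVP in the gas phase is 19.3 kcal/mol above the minimum at the reactant end of the path, with H3-C6 at 1.14 Å (bond order 0.85), H3-C3 at 2.00 Å (0.05).

That leaves the questions about the form of the path. The blind forecast that the path would run in one stage holds: along the path the bonds change in one stage. On the place of the saddle point, the forecast that the transition state would be central holds: judged by how far the bond changes have come, the transition state is central. Now the sequence of the two bonds to H3. H3-C3 reaches half of its change at 48% of the stretch of the path in which the bonds change, and H3-C6 reaches half of its change at 52% of that stretch. The blind forecast that the two bonds would change together along the path is left without a verdict here.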